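One bond to make and one to break in `C1CC1C1([S@@H+:2][SiH2-:1])CC1>>C1CC1C1([S:2][SiH3:1])CC1`: Si1-H2 forms and S2-H2 breaks. As drawn, from left to right, this step is a shift of a hydrogen from sulfur to silicon in the Lewis adduct of a silylene with a single thiol molecule, the second half of the insertion into the S-H bond, computed in the gas phase. Reading the left side: S2 carries a formal plus charge and holds H2, Si1 and a carbon of a three-membered ring, and that ring carbon bears another three-membered ring. Si1 carries a formal minus charge and two hydrogens of its own. On the right both formal charges are gone, Si1 has three hydrogens, and S2 has two neighbours, Si1 and the ring carbon. Both rings stand unchanged as drawn, and the link between Si1 and S2 is drawn single on both sides. So the whole drawn change is H2 crossing from one atom to its neighbour.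

The saddle point and the minima on both sides were optimised at B3LYP-D3(BJ)/def2-SVP, and every other level here is a single point on those geometries. How high is the barrier for that crossing? How much does the number differ from one level to the next? What does each level give for the reaction energy?

For these notes: unless something else is named, an energy here is an electronic energy at B3LYP-D3(BJ)/def2-SVP in the gas phase and a barrier is counted from the reactant at its lowest located minimum. The crossing of H2 faces a 16.1 kcal/mol barrier at B3LYP-D3(BJ)/def2-SVP in the gas phase, in electronic energy, above the reactant at its lowest located minimum.

Now the single points, taken by name. The first one brings a 17.6 kcal/mol barrier at B3LYP/6-31G(d)//B3LYP-D3(BJ)/def2-SVP in the gas phase, in electronic energy, above the reactant at its lowest located minimum. A different basis set brings a 17.4 kcal/mol barrier at B3LYP-D3(BJ)/def2-TZVP//B3LYP-D3(BJ)/def2-SVP in the gas phase, in electronic energy, above the reactant at its lowest located minimum. Then come other functionals, starting with a 16.1 kcal/mol barrier at PBE0-D3(BJ)/def2-SVP//B3LYP-D3(BJ)/def2-SVP in the gas phase, in electronic energy, above the reactant at its lowest located minimum. Next on that same basis set stands an 18.0 kcal/mol barrier at ωB97X-D/def2-SVP//B3LYP-D3(BJ)/def2-SVP in the gas phase, in electronic energy, above the reactant at its lowest located minimum. The final single point, with a basis set of its own, gives an 18.3 kcal/mol barrier at M06-2X/6-311+G(d,p)//B3LYP-D3(BJ)/def2-SVP in the gas phase, in electronic energy, above the reactant at its lowest located minimum.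

Now the other end of the path, the product against the reactant. The optimised structures themselves give a reaction energy of -43.8 kcal/mol at B3LYP-D3(BJ)/def2-SVP in the gas phase, in electronic energy, between the reactant and the product, each at its lowest located minimum. The single points keep the same order. First comes a reaction energy of -45.3 kcal/mol at B3LYP/6-31G(d)//B3LYP-D3(BJ)/def2-SVP in the gas phase, in electronic energy, between the reactant and the product, each at its lowest located minimum. The change of basis set brings a reaction energy of -43.9 kcal/mol at B3LYP-D3(BJ)/def2-TZVP//B3LYP-D3(BJ)/def2-SVP in the gas phase, in electronic energy, between the reactant and the product, each at its lowest located minimum. Among the other functionals there is a reaction energy of -44.4 kcal/mol at PBE0-D3(BJ)/def2-SVP//B3LYP-D3(BJ)/def2-SVP in the gas phase, in electronic energy, between the reactant and the product, each at its lowest located minimum. Then comes a reaction energy of -46.4 kcal/mol at ωB97X-D/def2-SVP//B3LYP-D3(BJ)/def2-SVP in the gas phase, in electronic energy, between the reactant and the product, each at its lowest located minimum. The final entry is a reaction energy of -45.3 kcal/mol at M06-2X/6-311+G(d,p)//B3LYP-D3(BJ)/def2-SVP in the gas phase, in electronic energy, between the reactant and the product, each at its lowest located minimum.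

Back to the barrier, now with each single point set against the geometry's own level, in the same order. Take the first single point: in electronic energy in the gas phase, the change from B3LYP-D3(BJ)/def2-SVP to B3LYP/6-31G(d)//B3LYP-D3(BJ)/def2-SVP raises the barrier, counted from the reactant at its lowest located minimum, by 1.5 kcal/mol. For the change of basis set, in electronic energy in the gas phase, the change from B3LYP-D3(BJ)/def2-SVP to B3LYP-D3(BJ)/def2-TZVP//B3LYP-D3(BJ)/def2-SVP raises the barrier, counted from the reactant at its lowest located minimum, by 1.3 kcal/mol. Among the other functionals, in electronic energy in the gas phase, the change from B3LYP-D3(BJ)/def2-SVP to PBE0-D3(BJ)/def2-SVP//B3LYP-D3(BJ)/def2-SVP moves the barrier, counted from the reactant at its lowest located minimum, by 0.0 kcal/mol: the two values count as about the same. Next in the row, in electronic energy in the gas phase, the change from B3LYP-D3(BJ)/def2-SVP to ωB97X-D/def2-SVP//B3LYP-D3(BJ)/def2-SVP raises the barrier, counted from the reactant at its lowest located minimum, by 1.9 kcal/mol. And for the final single point, in electronic energy in the gas phase, the change from B3LYP-D3(BJ)/def2-SVP to M06-2X/6-311+G(d,p)//B3LYP-D3(BJ)/def2-SVP raises the barrier, counted from the reactant at its lowest located minimum, by 2.2 kcal/mol.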